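What sits on the reacting atoms? The step as drawn is `c1ccc(-c2n(c3c(c2/[CH:4]=[CH:3]/C(Nc2nc4ccccc4s2)=O)cccn3)C)cc1.[CH:1]1=[CH:6][CH:5]=[CH:9]C1>>c1ccc(cc1)-c1n(C)c2ncccc2c1[C@@H:4]1[C@@H:1]2C[C@@H:9]([CH:5]=[CH:6]2)[C@H:3]1C(Nc1nc2c(s1)cccc2)=O`. C4 carries a fused ring system with two ring nitrogens, and the ring carbon joined to C4 has a neighbour bearing a phenyl group. C3 carries an amide carbonyl, and the amide nitrogen bears a benzothiazole ring. C1 and C9 are the ends of the diene, and both are joined to the methylene carbon of the ring.

Which bonds must change? C4-C1 forms and C3-C9 forms. C4-C3, C1-C6 and C5-C9 each drop to a single bond, and C6-C5 becomes double. As drawn, the step is a Diels-Alder reaction.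

What could one say before any calculation? The forecaster had the drawings, the bonds that change, the method and the questions, and no number. The forecaster expected the amide carbonyl to activate the alkene. It reasoned that the azaindole ring would donate into the alkene and lower its electrophilicity. It thought this conjugation would be partly lost at the saddle point. The forecaster thought the phenyl group would twist that ring and make the approach to C4 harder. The barrier was expected to exceed that of a simple acrylamide. The forecaster reasoned that a bond at C3 would leave C4 able to draw on the donor ring for any positive character. The forecaster expected a moderately asynchronous transition state with C3-C9 shorter than C4-C1. Behind both energies and geometries stands the neural network potential OrbMol v2. The potential imitates ωB97M-V with def2-TZVPD. A small network trained on like steps at the potential's target DFT level corrected geometries and energies alike.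

How long are the new bonds at the transition state? The optimised structure has 2.17 Å for C4-C1 and 2.20 Å for C3-C9 at the transition state. As for the distance at C4, the forecast of 2.32 Å for C4-C1 proved 0.15 Å too long. The guess of 2.15 Å for C3-C9 was 0.05 Å too short.

What do the bonds themselves show? GFN2-xTB gave both the charges and the Wiberg bond orders. The new bonds show C4-C1 with a bond order of 0.34 in the transition structure and C3-C9 with a bond order of 0.31. The alkene of the substrate shows C4-C3 with a bond order of 1.41. The cyclopentadiene contributes C1-C6 with a bond order of 1.45, C5-C9 with a bond order of 1.45 and C6-C5 with a bond order of 1.41.

Only now the energy: how high does the barrier lie? Gas-phase electronic energy is meant, counted from the two partners' complex. The climb comes out as a 22.4 kcal/mol barrier. The blind guess of 21.0 kcal/mol for the barrier turned out 1.4 kcal/mol too low. The barrier starts from a single conformer and arrangement of the partners, and a lower one is not ruled out.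

And where does the step finish? Next comes a -17.4 kcal/mol reaction energy from one end of the path to the other. The carbonyl group on the alkene lies under the diene (endo), and the other approach is not told here.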